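`C=[C:2](O[C:9](N)=[O:8])[CH:3]=O`

The ring in which the bonds change holds four atoms at the saddle point, C2, C3, O8 and C9, and the step that passes through it is `C=[C:2](O[C:9](N)=[O:8])[CH:3]=O>>C=[C:2]1O[C:9]1(N)[O:8][CH:3]=O`. The steps classed with this one are steps that start from one molecule, taken from two public data sets and computed anew; they share one pattern of bonds with it: a carbon-carbon bond forms, a carbon-oxygen bond forms, a carbon-carbon bond breaks and a carbon-oxygen double bond becomes a single bond. In the steps of one class the same bonds change and the same ones share an atom; the members have at most 10 non-hydrogen atoms. The reactant is the carbamate of an enol. C2 carries a terminal methylene group through a double bond and is single-bonded to the formyl carbon C3 and to the ester oxygen. That oxygen links C2 to the carbonyl carbon C9, which bears the amino group and the double-bonded O8. C3 carries one hydrogen and its own carbonyl oxygen, and O8 and C3 stand unbonded in the reactant. C2-C3 is the bond that breaks, which detaches the formyl carbon from C2. C3-O8 forms and attaches that formyl unit to O8. C9-C2 forms and joins the two carbons that the ester oxygen bridges. C9-O8 drops to a single bond. The product has a new three-membered ring of C2, C9 and the ester oxygen; C2 now bears the exocyclic methylene group, and C9 bears the amino group and, through O8, a formate group. B3LYP-D3(BJ)/def2-SVP, gas phase, for energies, geometries and harmonic frequencies alike; in this class one molecule passes through the saddle point, and both barriers count from the minimum at the reactant end of the path. A barrier with zero-point energy is the electronic barrier plus the change in the energy that vibrations retain at absolute zero. With zero-point energy the barrier of this step reads 82.7 kcal/mol, in electronic energy 84.6 kcal/mol: they differ by the correction, -1.9 kcal/mol. 118 steps counted for the class: a median correction of -2.3 kcal/mol, four in five between -3.8 kcal/mol and -1.5 kcal/mol; this step's correction lies inside that range. To estimate a further step of this class, take 2.3 kcal/mol off its electronic barrier and expect to be within 1.5 kcal/mol, as for at least four in five counted steps. Applied here the rule yields 82.3 kcal/mol, the calculation 82.7 kcal/mol; that leaves 0.4 kcal/mol, which is inside the margin.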